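`C[C:4]#[N+:6][CH2-:1].C[C:9]1=[CH:2]C1`

The bonds C4-C2 and C1-C9 have to be made in `C[C:4]#[N+:6][CH2-:1].C[C:9]1=[CH:2]C1>>C[C:4]1=[N:6][CH2:1][C@:9]2(C)C[C@H:2]12`, and C2-C9 drops to a single bond. The step drawn here, read from left to right, is a 1,3-dipolar cycloaddition of a nitrile ylide to an alkene. On the left stands the ylide `[CH2-:1][N+:6]#[C:4]C`: C4 carries a methyl group and a triple bond to N6, and N6, formally positive, is bonded to C1, a methylene end that is formally negative. Its partner `C[C:9]1=[CH:2]C1` is a cyclopropene in which C9 bears a methyl group, C2 bears a hydrogen, and a ring methylene links the two. On the right stands the product `C[C:4]1=[N:6][CH2:1][C@:9]2(C)C[C@H:2]12`, free of formal charges, in which a five-membered ring is fused to a three-membered ring. The five-membered ring runs through C4, N6, C1, C9 and C2, and the triple bond of the ylide is now the double bond of an imine. No pair of atoms bonded on the left stands unbonded on the right. C9 and C2 are drawn with defined configuration. Both levels are run on one set of geometries, from B3LYP-D3(BJ)/def2-SVP; all energies are electronic energies in the gas phase; a reaction energy is the difference between the separate, relaxed molecules of the two sides. This step's reaction energy is -95.6 kcal/mol at B3LYP-D3(BJ)/def2-SVP and -91.2 kcal/mol at B3LYP-D3(BJ)/def2-TZVP, a shift of +4.4 kcal/mol. For this class (262 counted steps), shifts run from +4.1 kcal/mol to +5.8 kcal/mol in eight cases of ten, with a median of +4.9 kcal/mol; this step is among those counted and lies inside that span. For a further step in this class, the estimate of the reaction energy at B3LYP-D3(BJ)/def2-TZVP is the value at B3LYP-D3(BJ)/def2-SVP plus 4.9 kcal/mol, usually to within 0.9 kcal/mol (how far the span above reaches from its median); it is the shift's spread that the margin measures: how near either level comes to the true value is another matter. For this step the rule yields -95.6 kcal/mol plus 4.9 kcal/mol, that is -90.7 kcal/mol, against -91.2 kcal/mol at B3LYP-D3(BJ)/def2-TZVP, 0.5 kcal/mol away, inside the margin.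

How often such an estimate holds was counted on some computed cases of the class; for further cases it may hold less often.

On the same geometries the more reliable ωB97M-V/def2-TZVP gives this step a reaction energy of -102.6 kcal/mol.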